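`COC(=O)[C@@H:8]([CH3:6])[O:3][C:4](SC)=[S:1]>>COC(=O)[CH:8]=[CH2:6].CS[C:4](=[O:3])[SH:1]`

`CS[C:4](=[S:1])[O:3][C@H:8](C#N)[CH3:6]>>CS[C:4]([SH:1])=[O:3].N#C[CH:8]=[CH2:6]`

Read from left to right, both reactions drawn here are of one class: each is a Chugaev elimination.

Both reactions share one core: a methyl xanthate in which C4 carries the thione sulfur S1, a methylthio group and the oxygen O3, and O3 is joined to the secondary carbon C8. C8 also bears the methyl carbon C6, one of whose hydrogens is named H6. In each reaction the new bond H6-S1 forms, while H6-C6 and C8-O3 break, and the reacting atoms S1, C4, O3, C8, C6 and H6 form a ring of six atoms at the transition state. In the same step C6-C8 rises to a double bond, O3-C4 rises to a double bond and C4-S1 drops to a single bond. The one group that is changed sits directly on C8, an atom whose bond to O3 breaks: the 1-(methoxycarbonyl)ethyl member carries a methoxycarbonyl group there, the 1-cyanoethyl member a cyano group. Each reaction gives the same sulfur-containing product, in which C4 holds O3 as a carbonyl oxygen, the methylthio group and S1, with S1 bonded to the former H6. The other product is an alkene with C6 as its methylene end: methyl acrylate from the 1-(methoxycarbonyl)ethyl member, acrylonitrile from the 1-cyanoethyl member.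

Both kinds of energy are asked on one set of geometries, optimised at B3LYP-D3(BJ)/def2-SVP, with the harmonic frequencies from there; no lower barrier is named where the two lie within 1.0 kcal/mol; a barrier means, for both members, the height above the reactant at its lowest located minimum; the level B3LYP-D3(BJ)/def2-SVP and the gas phase hold for every barrier here; the zero-point-corrected energy is the electronic energy plus the zero-point energy of the harmonic vibrations. The barriers in electronic energy are 37.9 kcal/mol for the 1-(methoxycarbonyl)ethyl member and 35.1 kcal/mol for the 1-cyanoethyl member; the gap is 2.8 kcal/mol, and the lower barrier is the 1-cyanoethyl member's. The 1-(methoxycarbonyl)ethyl member's barrier stands at 34.0 kcal/mol and the 1-cyanoethyl member's at 31.5 kcal/mol in the zero-point-corrected energy; the gap is 2.5 kcal/mol, and the lower barrier is the 1-cyanoethyl member's. From electronic energy to the zero-point-corrected energy the 1-(methoxycarbonyl)ethyl member's barrier moves by -3.9 kcal/mol and the 1-cyanoethyl member's by -3.6 kcal/mol; the 1-cyanoethyl member's barrier less the 1-(methoxycarbonyl)ethyl member's makes a gap of -2.8 kcal/mol before the change and of -2.5 kcal/mol after, a move of 0.3 kcal/mol. Among 75 counted pairs that 92 reactions of the class form, a gap moves by 0.3 kcal/mol in the median where a barrier moves by 4.6 kcal/mol (sizes alone), and by 0.6 kcal/mol or less in eight pairs of ten; the order that is called in electronic energy, in 56 pairs, stands in the zero-point-corrected energy in 53, is turned round in none and is too close to call in 3; this pair is one of those counted. For a further pair of this class, the gap in electronic energy stands for the gap in the zero-point-corrected energy, give or take 0.6 kcal/mol in eight cases of ten; a single barrier is another matter: its median move, 4.6 kcal/mol, is at least twice the gap's, 0.3 kcal/mol; what is counted is how the change of the kind of energy carries through a pair, not the error of the harmonic treatment. The gap of this pair moves by 0.3 kcal/mol, which lies within the 0.6 kcal/mol of eight in ten; the pair's order holds: the 1-cyanoethyl member has the lower barrier in electronic energy and in the zero-point-corrected energy.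

How often such an estimate holds was counted on some computed cases of the class; for further cases it may hold less often.

B3LYP-D3(BJ)/def2-SVP puts the electronic barriers too low: on the same geometries ωB97M-V/def2-TZVP gives 45.6 kcal/mol for the 1-(methoxycarbonyl)ethyl member and 44.0 kcal/mol for the 1-cyanoethyl member.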